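`CC/[CH:2]=[CH:9]/[CH:6]=[CH2:8].CCOC(=O)[C:3]#[CH:1]`

What does this step make of its two molecules, and which bonds are new or gone on the product side? An ethyl group sits on C2, at one end of the diene chain, and an ethyl ester group sits on C3, one carbon of the alkyne, in the reaction as drawn: `CC/[CH:2]=[CH:9]/[CH:6]=[CH2:8].CCOC(=O)[C:3]#[CH:1]>>CCOC(=O)[C:3]1=[CH:1][CH2:8][CH:6]=[CH:9][C@@H:2]1CC`. As drawn, from left to right, this step is a Diels-Alder reaction with an alkyne as the dienophile. Turning an acyl group about its bond to the alkyne carbon can give more than one saddle point, and only one of them is given here, so its barrier is not shown to be the lowest; in a check of twelve reactions of ester and ketone alkynes (b3lyp-d3bj with def2-svp, three starts each, one group turned) two or three were found, the next about as high as the lowest on ten. On the left stand two molecules. One is an open-chain diene with double bonds C2-C9 and C8-C6, and C8 is its methylene end. The other is a terminal alkyne: C1 carries one hydrogen, and the carbonyl carbon of the ester is bonded directly to C3. On the right stands one molecule, a six-membered ring of carbon atoms running C3, C1, C8, C6, C9, C2. C8-C1 forms and C2-C3 forms, and no bond is broken outright. C8-C6 drops to a single bond, C9-C2 drops to a single bond, and C6-C9 rises to a double bond. C1-C3, a triple bond on the left, is a double bond on the right, with the ester group on C3. C8 is a ring methylene in the product. C2 carries the ethyl group and one hydrogen, and it is a stereocentre with the configuration drawn. Electronic energies in the gas phase are used throughout; the geometries come from B3LYP-D3(BJ)/def2-SVP and stay the same at both levels; reaction energies are differences between the separate, relaxed molecules of the two sides. For this step the calculation gives a reaction energy of -71.9 kcal/mol at B3LYP-D3(BJ)/def2-SVP and of -62.9 kcal/mol at B3LYP-D3(BJ)/def2-TZVP, a shift of +9.0 kcal/mol. Within the class, over 393 counted steps, the shift has its median at +7.1 kcal/mol; +5.3 kcal/mol to +9.3 kcal/mol holds eight of ten; not among those counted, this step lies inside that span. With a further step of this class in hand, the reaction energy at B3LYP-D3(BJ)/def2-TZVP is estimated as the one at B3LYP-D3(BJ)/def2-SVP plus 7.1 kcal/mol, allowing 2.2 kcal/mol, as far as that span reaches from the median; what the margin covers is the shift's spread among the counted steps, not the error of either level. This step by the rule: -71.9 kcal/mol plus 7.1 kcal/mol comes to -64.8 kcal/mol, against -62.9 kcal/mol at B3LYP-D3(BJ)/def2-TZVP; the two values lie 1.9 kcal/mol apart, inside the margin; the rule aside, 9.0 kcal/mol separates the value at B3LYP-D3(BJ)/def2-SVP from the value at B3LYP-D3(BJ)/def2-TZVP.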